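Look at this pair the way the forecaster did, with nothing but the drawing in hand: `CC[C:1]#[N+:4][CH2-:8].C[C:9]#[C:7]C=O>>CC[C:1]1=[N:4][CH2:8][C:7](C=O)=[C:9]1C`.

The forecaster thought that a very reactive dipole was meeting an alkyne polarised by its formyl group.

As drawn, from left to right, this step is a 1,3-dipolar cycloaddition of a nitrile ylide to an alkyne.

Partner A is `[CH2-:8][N+:4]#[C:1]CC`, which bears C1, N4 and C8, and partner B is `C[C:9]#[C:7]C=O`, which bears C7 and C9.

Now read the drawing with me. C1 carries an ethyl group and is triply bonded to N4, and N4 is bonded to C8, the methylene end. C9 carries a methyl group, C7 carries the formyl group, and a triple bond joins the two. Two bonds must form: C1-C9 and C8-C7. The product as drawn holds a five-membered ring.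

What would you do with that first impression? The forecaster reasoned that such a pair should have a low intrinsic barrier. The forecaster argued that C8 would be strongly nucleophilic and that C7 next to the carbonyl would be a poor match for it, a premise that is probably mistaken, since the more nucleophilic end of such a nitrile ylide is usually the nitrile carbon, C1. The forecaster expected a small extra cost from the methyl group on C9 where C1 approaches. The forecaster concluded that these costs should place the barrier above the encounter complex somewhat beyond that low intrinsic value.

And the geometry of the saddle point? The forecaster reasoned that a reactive dipole with a low barrier should reach the transition state with both forming bonds still long. The forecaster judged that C9 would be the more electrophilic alkyne carbon. It reasoned that C1-C9 should therefore be the shorter of the two forming bonds, and it expected C8-C7 beside the formyl group to stay the longer. The forecaster concluded that long bonds and an alkyne bent only slightly should place the transition state early.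

Now put the drawing aside and turn to the calculation. Before any energy, fix the setting: the setting, unless another is named: electronic energy, ωB97M-V/def2-TZVP//B3LYP-D3(BJ)/def2-SVP, the gas phase, with a barrier measured from the complex of the two partners.

What does the path look like overall? The path runs in one stage.

How high is the climb? With the saddle point and the minima on both sides kept as optimised at B3LYP-D3(BJ)/def2-SVP, the barrier in electronic energy above the complex of the two partners in the gas phase comes to 4.0 kcal/mol at B3LYP-D3(BJ)/def2-SVP, 5.3 kcal/mol at B3LYP/6-31G(d), 2.8 kcal/mol at PBE0-D3(BJ)/def2-TZVP, 6.5 kcal/mol at ωB97X-D/def2-TZVP and 6.3 kcal/mol at ωB97M-V/def2-TZVP. The blind forecast of 9.0 kcal/mol for the barrier in electronic energy above the complex of the two partners at ωB97M-V/def2-TZVP//B3LYP-D3(BJ)/def2-SVP in the gas phase came out 2.7 kcal/mol too high.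

And the step as a whole? Between its two ends the calculation gives a reaction energy that comes to -95.6 kcal/mol between the minima at the two ends of the path, in electronic energy at ωB97M-V/def2-TZVP//B3LYP-D3(BJ)/def2-SVP in the gas phase.

Which orbital pair lies closer across the two partners? The gap from the HOMO of partner B to the LUMO of partner A at B3LYP-D3(BJ)/def2-SVP, 7.3 eV, is larger than the gap from the HOMO of partner A to the LUMO of partner B at B3LYP-D3(BJ)/def2-SVP, 3.5 eV.

Next, the distances at the saddle point. Take C1-C9: the optimised structure has C1-C9 at 2.30 Å at the transition state. The forecast of 2.25 Å for C1-C9 came out 0.05 Å too short, which counts as a hit.

Then the other new bond, for which the same structure has C8-C7 at 2.82 Å. The forecast of 2.40 Å for C8-C7 came out 0.42 Å too short.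

For scale, compare the finished ring, with C1-C9 at 1.49 Å at the product end of the path and C8-C7 at 1.50 Å.

How far have the bonds come, then, and has any charge moved? One definition is needed here: by bond order is meant the Wiberg bond order in the IAO basis, by charge the IAO charge, at B3LYP-D3(BJ)/def2-SVP.

Take the charge. Between the partners, partner A has given up 0.23 e of charge at the transition state, and on the other side partner B has taken up 0.23 e of charge at the transition state.

Now the bonds themselves. The saddle point carries a C1-C9 bond order of 0.24 at the transition state and a C8-C7 bond order of 0.10. Two of the links that stay in the ring carry a C9-C7 bond order of 2.50 and a C8-N4 bond order of 1.53.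

What does that come to as progress? C1-C9 stands at 21% of its change in bond order, and C8-C7 stands at 9% of its change in bond order. The two forming bonds have made 15% of their change in bond order on average.

The calculation assigns the structure a synchronicity of 0.61 at the transition state. Along the path C8-C7 lags behind C1-C9.

Where on the path does the saddle point lie? The blind forecast that the transition state would be early holds: the saddle point is early.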